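I look at the drawing: `Br[C:1]([CH:6]=[CH2:2])=[CH2:4].C/[N:9]=[CH:3]/c1cc(F)cc(F)c1>>C[N:9]1[CH2:2][CH:6]=[C:1](Br)[CH2:4][C@H:3]1c1cc(F)cc(F)c1`. Bromine sits on C1, the inner diene carbon that also carries the methylene end C4. C6 carries one hydrogen and links C1 to the other methylene end, C2. On the other partner, a methyl group sits on N9. C3 carries one hydrogen and an aryl ring with two fluorines.

Now I commit to the bonds. Two bonds form: C4-C3 and C2-N9. C3-N9 drops to a single bond. C4-C1 drops to a single bond, and so does C6-C2. C1-C6 rises to a double bond. The product ring has six atoms, with the bromine still on C1, the aryl ring still on C3 and the methyl group still on N9.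

As drawn, from left to right, this step is a hetero-Diels-Alder reaction of a diene with a heterodienophile.

The saddle point and the minima on both sides were optimised at B3LYP-D3(BJ)/def2-SVP in the gas phase. At the saddle point the reacting atoms form a ring of six atoms, and its shape is endo. Every other level is a single point on those structures. So I have questions. How high is the saddle point above the two reactants? How far does that number differ from level to level? And what happens to the reaction energy?

Unless something else is named, barriers are counted from the separated molecules and given in electronic energy, in the gas phase, at B3LYP-D3(BJ)/def2-SVP.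

I take the shifts one functional after another, one basis set after another. I begin on the geometry's own basis set.

From B3LYP-D3(BJ)/def2-SVP to B3LYP/def2-SVP//B3LYP-D3(BJ)/def2-SVP the barrier, counted from the separated molecules, rises by 13.8 kcal/mol; both barriers are in electronic energy in the gas phase.

Now I return to the geometry's own method and change the basis set.

From B3LYP-D3(BJ)/def2-SVP to B3LYP-D3(BJ)/6-31G(d)//B3LYP-D3(BJ)/def2-SVP the barrier, counted from the separated molecules, moves by 0.9 kcal/mol: the two values count as about the same; both barriers are in electronic energy in the gas phase.

Then comes one more basis set.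

From B3LYP-D3(BJ)/def2-SVP to B3LYP-D3(BJ)/def2-TZVP//B3LYP-D3(BJ)/def2-SVP the barrier, counted from the separated molecules, rises by 4.3 kcal/mol; both barriers are in electronic energy in the gas phase.

I turn to the second functional, on those same two basis sets.

From B3LYP-D3(BJ)/def2-SVP to M06-2X/6-31G(d)//B3LYP-D3(BJ)/def2-SVP the barrier, counted from the separated molecules, rises by 3.9 kcal/mol; both barriers are in electronic energy in the gas phase.

One shift remains.

From B3LYP-D3(BJ)/def2-SVP to M06-2X/def2-TZVP//B3LYP-D3(BJ)/def2-SVP the barrier, counted from the separated molecules, rises by 6.2 kcal/mol; both barriers are in electronic energy in the gas phase.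

Those are the shifts. Where do the barriers themselves stand? Starting from the geometry's own level and then in the same order, the barrier in electronic energy above the separated molecules in the gas phase, always with the saddle point and the minima on both sides as optimised at B3LYP-D3(BJ)/def2-SVP, comes to 15.7 kcal/mol at B3LYP-D3(BJ)/def2-SVP, 29.5 kcal/mol at B3LYP/def2-SVP, 16.6 kcal/mol at B3LYP-D3(BJ)/6-31G(d), 20.0 kcal/mol at B3LYP-D3(BJ)/def2-TZVP, 19.6 kcal/mol at M06-2X/6-31G(d) and 21.9 kcal/mol at M06-2X/def2-TZVP.

Now the reaction energies, in that order again. The full conversion to the six-membered ring carries a -32.2 kcal/mol reaction energy in electronic energy between the separate, relaxed molecules of the two sides at B3LYP-D3(BJ)/def2-SVP in the gas phase. Next stands a -22.8 kcal/mol reaction energy in electronic energy between the separate, relaxed molecules of the two sides at B3LYP/def2-SVP//B3LYP-D3(BJ)/def2-SVP in the gas phase. After it comes a -31.7 kcal/mol reaction energy in electronic energy between the separate, relaxed molecules of the two sides at B3LYP-D3(BJ)/6-31G(d)//B3LYP-D3(BJ)/def2-SVP in the gas phase. Then I write down a -25.1 kcal/mol reaction energy in electronic energy between the separate, relaxed molecules of the two sides at B3LYP-D3(BJ)/def2-TZVP//B3LYP-D3(BJ)/def2-SVP in the gas phase. Next I note a -37.6 kcal/mol reaction energy in electronic energy between the separate, relaxed molecules of the two sides at M06-2X/6-31G(d)//B3LYP-D3(BJ)/def2-SVP in the gas phase. Last I note a -32.2 kcal/mol reaction energy in electronic energy between the separate, relaxed molecules of the two sides at M06-2X/def2-TZVP//B3LYP-D3(BJ)/def2-SVP in the gas phase.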